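Bonds to be made and bonds to be broken, by their labels: what does `N#Cc1ccc([C:3]([CH:5]=[CH2:7])=[N+:9]=[N-:2])cc1>>N#Cc1ccc([C:3]2=[CH:5][CH2:7][N:2]=[N:9]2)cc1` ask of C7-N2, C5-C3, C7-C5 and N9-N2?

As drawn, from left to right, this step is a 1,5-electrocyclisation of a vinyldiazo compound to a 3H-pyrazole.

What is the reactant? Its central carbon, C3, carries three things: a benzene ring with a cyano group at the position opposite C3, a vinyl group made of C5 and C7, and the diazo unit made of N9 and N2. C5 bears one hydrogen, C7 bears two, and C3 bears none. N9 is drawn with a positive formal charge, and N2, the outer nitrogen, with a negative one. The atoms C7, C5, C3, N9 and N2 make an open chain, with C7 and N2 at its two ends.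

Which atoms have to meet? The two ends of that chain. C7-N2 forms, and it is the one new bond of the step.

What becomes of the bonds inside the chain? C7-C5, drawn double in the reactant, drops to a single bond. C5-C3, drawn single in the reactant, rises to a double bond. C3-N9, drawn double in the reactant, drops to a single bond. N9-N2 is drawn double on both sides of the arrow. Every pair of atoms bonded in the reactant is still bonded in the product, so nothing is broken outright.

What is new in the product? A five-membered ring of C3, C5, C7, N2 and N9, with no formal charge on either nitrogen. C7 is now a ring methylene, bonded to N2. C5 still bears its one hydrogen. The benzene ring with its cyano group stays on C3, which is now bonded to N9 within the ring.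

Barriers from the reactant at its lowest located minimum, in electronic energy, in the gas phase, on geometries optimised at B3LYP-D3(BJ)/def2-SVP.

At B3LYP-D3(BJ)/def2-SVP this step's barrier is 24.1 kcal/mol, at B3LYP-D3(BJ)/def2-TZVP 24.2 kcal/mol: a move by +0.1 kcal/mol.

Of its class 54 steps are computed alike: for them that move has a median of 0.0 kcal/mol, and eight of ten lie between -0.8 kcal/mol and +0.2 kcal/mol: this step lies inside that span.

Between B3LYP-D3(BJ)/def2-SVP and B3LYP-D3(BJ)/def2-TZVP the class's median move is small, 0.0 kcal/mol: on a next step of this class computed alike it is the allowance that counts: 0.8 kcal/mol around the barrier at B3LYP-D3(BJ)/def2-SVP with the median added, as in eight of ten or more of these steps.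

Tried on this step: 24.1 kcal/mol expected, 24.2 kcal/mol found at B3LYP-D3(BJ)/def2-TZVP: off by 0.1 kcal/mol, inside the allowance.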